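`O[C:3](CC/[C:6](=[N:7]/[H])[CH3:4])=[O:8]`

On C6 sit a methyl group, C4, and a double bond to N7, and N7 carries one hydrogen, H7. C3 is the carbon of a carboxylic acid, with a hydroxyl group and a double bond to O8. Two methylene groups link C3 to C6, so the two ends belong to one chain. The step as drawn is `O[C:3](CC/[C:6](=[N:7]/[H])[CH3:4])=[O:8]>>O[C:3](CC[C:6]#[N:7])([OH:8])[CH3:4]`. Reading across the arrow, C4-C6 breaks and C3-C4 forms, so the methyl group moves from one end of the chain to the other. N7-H7 breaks and O8-H7 forms, so H7 moves the same way. C3-O8 drops to a single bond, and C3 ends up with two hydroxyl groups and the methyl group. C6 and N7 end up as a cyano group. The reacting atoms C3, C4, C6, N7, H7 and O8 form a ring of six atoms at the transition state.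

From these structures a forecaster would look at the methyl group. The forecaster reasoned that a saturated carbon moving between two carbons that were not adjacent would be about the most costly kind of bond reorganization. It reasoned that C4 would have to get free of C6 before it could find C3. It thought no pi system would help C4 in flight. The hydrogen was expected to cross from N7 to O8 only afterwards, as a relaxation. The path should then run in two stages through a single saddle point, with C4-C6 changing before O8-H7. The transition state should be central, near the midpoint of the carbon migration.

For the energies from here on, unless something else is named, an energy here is an electronic energy at B3LYP-D3(BJ)/def2-SVP in the gas phase, and a barrier is counted from the minimum at the reactant end of the path. For the bonds, by bond order is meant the Wiberg bond order in the IAO basis. The atoms to watch along the path are H7 and C4: 1% into the stretch of the path in which the bonds change, the electronic energy at B3LYP-D3(BJ)/def2-SVP in the gas phase stands at 46.7 kcal/mol above the minimum at the reactant end of the path; C3-C4 is 2.49 Å long (bond order 0.03), O8-H7 is 1.85 Å long (0.05), C4-C6 is 1.63 Å long (0.94), N7-H7 is 1.04 Å long (0.85).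

Do the four bonds change together, or one after the other? The blind forecast that the path would run in two stages does not hold: along the path the bonds change in one stage. The two bonds of H7 come up here. N7-H7 is half changed at 19% of the stretch of the path in which the bonds change, and O8-H7 is half changed at 21% of that stretch. C4 has its two bonds as well: C4-C6 is half changed at 39% of that stretch, and C3-C4 is half changed at 52% of that stretch. Along the path N7-H7 changes before C4-C6. Setting O8-H7 beside C4-C6: the blind forecast that C4-C6 would change before O8-H7 along the path does not hold: along the path O8-H7 changes before C4-C6.

Where does the transition state lie? The transition state lies at 38% of the stretch of the path in which the bonds change. H7 and C4 once more: 38% into the stretch of the path in which the bonds change, the electronic energy at B3LYP-D3(BJ)/def2-SVP in the gas phase stands at 95.1 kcal/mol above the minimum at the reactant end of the path; C3-C4 is 2.31 Å long (bond order 0.29), O8-H7 is 1.04 Å long (0.65), C4-C6 is 1.90 Å long (0.53), N7-H7 is 1.62 Å long (0.18). At the transition state, O8-H7 is further along than C4-C6. The blind forecast that the transition state would be central holds: the four forming and breaking bonds have made 59% of their change in bond order at the transition state, on average: by that measure (under 40% early, over 60% late) it is central; where it lies on the way, in per cent of the stretch, is another measure.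

For the height of this saddle point, the calculation has a barrier in electronic energy above the minimum at the reactant end of the path at ωB97M-V/def2-TZVP//B3LYP-D3(BJ)/def2-SVP in the gas phase that comes to 98.4 kcal/mol. Beside it stands a barrier in electronic energy above the minimum at the reactant end of the path at B3LYP-D3(BJ)/def2-SVP in the gas phase that comes to 95.1 kcal/mol. The blind forecast of 68.0 kcal/mol for the barrier in electronic energy above the minimum at the reactant end of the path at B3LYP-D3(BJ)/def2-SVP in the gas phase lies 27.1 kcal/mol under the calculated value.

At 38% of the stretch of the path in which the bonds change the path is not yet at its end: the energy there lies 78.4 kcal/mol above the minimum at the product end of the path. The step carries a 16.7 kcal/mol reaction energy in electronic energy between the minima at the two ends of the path at B3LYP-D3(BJ)/def2-SVP in the gas phase.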